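The reactant `c1n[cH:8][c:3]([NH2:7])[o:2]1` is a five-membered ring holding one oxygen and one nitrogen. The amino nitrogen N7 sits on C3, and C3 is bonded within the ring to the oxygen O2 on one side and to C8 on the other. C8 carries a hydrogen and is joined to the ring nitrogen. In the product `C1=N[C@@H:8]([NH2:7])[C-:3]=[O+:2]1` the amino group stands on C8, which has become a stereocentre with four single bonds, while C3 is left with two neighbours and a formal negative charge, and O2 bears a formal positive charge. Reading the two drawings against each other, N7-C3 breaks and N7-C8 forms; the amino group shifts from one ring carbon to its neighbour. At the saddle point N7, C3 and C8 form a three-membered ring, and O2 stays outside it. In the drawings C3-O2 gains double-bond character.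

How high is the saddle point of such a shift above the reactant minimum, and how does that number depend on the level at which the energy is evaluated? A convention for the energies is needed here: the level is B3LYP-D3(BJ)/def2-SVP in the gas phase and the energies are given in electronic energy, unless something else is named; a barrier is counted from the minimum at the reactant end of the path. The saddle point and the minima on both sides were optimised at that level, and the other levels are single points on those structures.

The shifts are taken before the barriers themselves. What does the dispersion term contribute? For this saddle point, at B3LYP-D3(BJ)/def2-SVP, in electronic energy, the D3(BJ) dispersion term moves the barrier, counted from the minimum at the reactant end of the path, by 0.6 kcal/mol, which counts as about the same. What does the change to the remaining level do? In the calculation, going from B3LYP-D3(BJ)/def2-SVP to ωB97M-V/def2-TZVP//B3LYP-D3(BJ)/def2-SVP, in electronic energy in the gas phase, lowers the barrier, counted from the minimum at the reactant end of the path, by 5.4 kcal/mol.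

The reaction energies belong to the same set of structures. The geometry's own level yields a 67.4 kcal/mol reaction energy in electronic energy between the minima at the two ends of the path at B3LYP-D3(BJ)/def2-SVP in the gas phase. With the dispersion term left out, the result is a 67.8 kcal/mol reaction energy in electronic energy between the minima at the two ends of the path at B3LYP/def2-SVP//B3LYP-D3(BJ)/def2-SVP in the gas phase. The remaining level gives a 60.9 kcal/mol reaction energy in electronic energy between the minima at the two ends of the path at ωB97M-V/def2-TZVP//B3LYP-D3(BJ)/def2-SVP in the gas phase.

For the barriers themselves, keeping the structures of the saddle point and of the minima on both sides as B3LYP-D3(BJ)/def2-SVP gave them, the barrier in electronic energy above the minimum at the reactant end of the path in the gas phase is 84.9 kcal/mol at B3LYP-D3(BJ)/def2-SVP, 85.5 kcal/mol at B3LYP/def2-SVP and 79.6 kcal/mol at ωB97M-V/def2-TZVP.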